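Next to the amide carbonyl of `C(Nc1cc2nc(-c3occc3)c(-c3ccco3)nc2cc1)(=O)N1CCC[C@@H:4](C1)[C:5]([N:6]([CH2:1][CH2:7]CC)[CH3:2])=[O:3]`, case A, C5 bears O3 and C4, a ring carbon of a piperidine, while N6 bears the methyl carbon C2 and C1, the first carbon of a butyl chain. In `[O:10]=[C:14]([c:16]1[nH]c2c([cH:12]1)cc(/C(=N/[H])N)cc2)[N:11]([CH3:8])[CH2:15][C:9](=[O:13])N[C@@H](c1ccccc1)CC(O)=O`, case B, C14 bears O10 and C16, an indole carbon beside the ring nitrogen, while N11 bears the methyl carbon C8 and the methylene carbon C15, which leads to a second amide carbonyl at C9. Both axes join a carbonyl carbon to a nitrogen that carries a methyl group and a methylene carbon. They part on the acyl side, where case A offers a saturated ring carbon and case B an aromatic one, and on the nitrogen side, where an alkyl chain in case A faces a carbonyl-bearing chain in case B. The step, each time, is a turn around the bond from carbon to nitrogen of a tertiary amide. The piperidine nitrogen of case A carries a urea that leads to a quinoxaline with two furan rings, and the indole of case B carries an amidine on its benzene ring; these distant groups lie outside the moving part. The energies and structures were taken from the neural network potential OrbMol v2. At the start C1 of case A stands on the side of O3, and at the end C2 does. At the transition state C1 and C2 of case A straddle the carbonyl plane and lean toward O3. The dihedral angle O3-C5-N6-C1 of case A moves from about -10° through 58° in the transition structure to about -170°. The torsion angle O3-C5-N6-C2 of case A goes from about -175° at the start to -65° at the saddle and to about -5° at the end. At the start C5-N6 of case A is 1.35 Å, at the transition state 1.44 Å, at the end 1.35 Å. OrbMol v2 approximates ωB97M-V with def2-TZVPD. The total of the bond angles around N6 of case A reads about 330° at the saddle point, against 358° at the start and 359° at the end. At the start C5-O3 of case A is 1.23 Å, at the transition state 1.20 Å, at the end 1.23 Å. C5-C4 of case A is 1.53 Å at the start, 1.52 Å in the transition structure and 1.53 Å at the end. The butyl chain leaves N6 through C1, and C7 is its next carbon. A turn about C1-N6 of case A comes with the motion. The torsion C7-C1-N6-C2 of case A goes from about -110° at the start to -73° at the saddle and to about -60° at the end. The zero is the starting form, with gas-phase electronic energy. The calculation gives a barrier of 18.3 kcal/mol for case A, and a barrier of 16.7 kcal/mol for the way back of case A follows from it. A single starting conformer stands behind each barrier. The step of case A ends 1.6 kcal/mol above its start. The side of O10 of case B is held by C15 at the start and by C8 at the end. At the saddle point C15 and C8 of case B straddle the carbonyl plane and lean toward O10. The torsion O10-C14-N11-C8 of case B reads 67° in the transition state, against about 155° at the start and about 5° at the end. The dihedral angle O10-C14-N11-C15 of case B is about -5° at the start, -68° in the transition state and about -140° at the end. C14-N11 of case B goes from 1.36 Å at the start to 1.44 Å in the transition state and to 1.38 Å at the end. The total of the bond angles around N11 of case B goes from 358° at the start to about 345° at the saddle point and to 351° at the end. At the start C14-O10 of case B is 1.23 Å, at the transition state 1.21 Å, at the end 1.22 Å. The chain on N11 runs through C15 to C9, which bears O13. C15-C9 of case B turns as well on the way. The torsion angle N11-C15-C9-O13 of case B moves from about 100° through 141° in the transition structure to about 165°. The bond C14-C16 ties the carbonyl to the indole. A turn about C14-C16 of case B comes with the motion. The departure from flat about C14-C16 of case B moves from about 30° through about 0° at the saddle point to about 40°. The profile of this step holds a barrier of 13.2 kcal/mol for case B and a barrier of 9.8 kcal/mol for the way back of case B. The second minimum of case B sits 3.4 kcal/mol above the first. Each molecule has one located transition state here, and more may exist. The axes compared here are C5-N6 and C14-N11. Case A has the higher barrier, 5.1 kcal/mol above that of case B. Case A holds a butyl chain and a piperidine at its axis, case B a carbonyl-bearing chain and an indole. These are different molecules, so a gap in barrier need not come from the axis alone.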